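Look at the two molecules before you think about any energy. The diene is `N#C[c:1]1[cH:2][cH:9]o[cH:8]1`, a furan ring of five atoms with a cyano group on C1. Next to C1 in that ring stand C2 on one side and C8 on the other, and both C8 and C9 are bonded to the ring oxygen. The other molecule is `[CH2:3]=[CH:7]C(=O)NC`: the alkene C3-C7, where C3 is a plain methylene end and C7 bears the N-methyl amide group.

What has to happen to reach `CNC(=O)[C@H:7]1[CH2:3][C@H:9]2[CH:2]=[C:1](C#N)[C@@H:8]1O2`? Two bonds form: C9-C3 forms, and C8-C7 forms. Inside the furan, C9-C2 drops to a single bond and C1-C8 drops to a single bond, while C2-C1 rises to a double bond. In the alkene, C3-C7 drops to a single bond. The oxygen stays bonded to C8 and C9 and now bridges the new carbon ring. Notice who meets whom: the amide-bearing C7 joins C8, the furan carbon beside the cyano-bearing C1, and the methylene C3 joins C9.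

At the saddle point the reacting atoms form a ring of six atoms, and its shape is endo, with the alkene partner s-cis. That geometry, and the minima on both sides, were optimised at B3LYP-D3(BJ)/def2-SVP; each other level is a single point on those geometries.

Now the questions. How high is the barrier at the geometry's own level? What do the other levels give for this same saddle point, and which way does each one shift the number?

A convention before any number: energies are given in electronic energy at B3LYP-D3(BJ)/def2-SVP in the gas phase, unless something else is named, and a barrier is counted from the separated molecules.

Take the barriers one level after another: with the saddle point and the minima on both sides kept as optimised at B3LYP-D3(BJ)/def2-SVP, the barrier in electronic energy above the separated molecules in the gas phase comes to 14.3 kcal/mol at B3LYP-D3(BJ)/def2-SVP, 18.3 kcal/mol at M06-2X/def2-TZVP, 14.0 kcal/mol at PBE0-D3(BJ)/def2-TZVP and 18.8 kcal/mol at ωB97X-D/6-311+G(d,p).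

And the reaction energy? At the geometry's own level the step shows a -12.7 kcal/mol reaction energy in electronic energy between the separate, relaxed molecules of the two sides at B3LYP-D3(BJ)/def2-SVP in the gas phase. Next you have a -12.4 kcal/mol reaction energy in electronic energy between the separate, relaxed molecules of the two sides at M06-2X/def2-TZVP//B3LYP-D3(BJ)/def2-SVP in the gas phase. Then comes a -17.8 kcal/mol reaction energy in electronic energy between the separate, relaxed molecules of the two sides at PBE0-D3(BJ)/def2-TZVP//B3LYP-D3(BJ)/def2-SVP in the gas phase. The remaining level yields a -15.9 kcal/mol reaction energy in electronic energy between the separate, relaxed molecules of the two sides at ωB97X-D/6-311+G(d,p)//B3LYP-D3(BJ)/def2-SVP in the gas phase.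

Now the shifts of the barrier, in the same order of levels. In electronic energy in the gas phase, the change from B3LYP-D3(BJ)/def2-SVP to M06-2X/def2-TZVP//B3LYP-D3(BJ)/def2-SVP raises the barrier, counted from the separated molecules, by 4.0 kcal/mol. In electronic energy in the gas phase, the change from B3LYP-D3(BJ)/def2-SVP to PBE0-D3(BJ)/def2-TZVP//B3LYP-D3(BJ)/def2-SVP moves the barrier, counted from the separated molecules, by 0.2 kcal/mol, which counts as about the same. In electronic energy in the gas phase, the change from B3LYP-D3(BJ)/def2-SVP to ωB97X-D/6-311+G(d,p)//B3LYP-D3(BJ)/def2-SVP raises the barrier, counted from the separated molecules, by 4.5 kcal/mol.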